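The bonds to be made in `COC(=O)[N:9]=[N+:4]=[N-:6].CO[CH:5]=[CH2:3]>>COC(=O)[N:9]1[N:4]=[N:6][C@@H:5](OC)[CH2:3]1` are two, N9-C3 and N6-C5, and none is broken outright; in the same step N9-N4 drops to a single bond and C3-C5 drops to a single bond. The azide is a chain of three nitrogens, N9, N4 and N6, drawn with double bonds along it, a formal positive charge on the central N4 and a formal negative charge on the terminal N6. The far end of the chain, N9, carries an ester group: the carbonyl carbon is bonded directly to N9, and the single-bonded oxygen of the ester bears a methyl group. The alkene has two carbons: C3 is a methylene end with two hydrogens, and C5 carries one hydrogen and a methoxy group, attached through its oxygen. The product contains a new ring of five atoms. In that ring N9 bears C3, N6 bears C5, the formal charges of the chain are gone, and C5 is a stereocentre, drawn in one configuration.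

33 reactions that we have computed ourselves make up a card (the numbers of one class's reactions, counted together) of this reaction's class: each is, as drawn, a 1,3-dipolar cycloaddition of an azide to an alkene; without exception they pair an azide with a monosubstituted alkene; where a reaction has more than one path, the card counts the one that bonds the substituted carbon of the alkene to the terminal nitrogen of the azide. At ωB97M-V/def2-TZVP//B3LYP-D3(BJ)/def2-SVP in the gas phase, all energies are electronic; a barrier counts from the separated molecules. On the card the middle eight tenths of the barriers run from 16.0 kcal/mol to 23.8 kcal/mol, around a median of 18.4 kcal/mol. The card checks itself: one member is left out and estimated by the median of the rest, and so each in turn; the mean miss is 2.7 kcal/mol, and for 45% of the members the estimate comes within two kcal/mol. The other members' median gives this reaction 18.4 kcal/mol. Computed for this reaction itself, the barrier is 25.3 kcal/mol. Against the card's middle eight tenths this barrier lies over the span's upper end. The estimate missed by 6.9 kcal/mol, too low; that is larger than the card's mean error of 2.7 kcal/mol. At the saddle point, the card has N9-C3 between 2.03 Å and 2.17 Å in eight of ten reactions and estimates 2.11 Å; calculated: 2.11 Å; the card has N6-C5 between 2.13 Å and 2.25 Å in eight of ten reactions and estimates 2.19 Å; calculated: 2.20 Å. Which of the two forming bonds is the longer, the estimate has right: N6-C5.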